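The bonds to make and break are all in `Fc1cc(F)cc(N2[CH2:1][CH:6]=[CH:9][CH2:4]2)c1>>Fc1cc(F)cc(-n2[cH:1][cH:6][cH:9][cH:4]2)c1.[H][H]`: H1-C1 breaks, C4-H4 breaks, and H1-H4 forms. As drawn, from left to right, this step is a loss of dihydrogen from a five-membered ring (a 1,4-elimination across the ring). Reading the drawing as a synthetic chemist, I see a five-membered ring made of the nitrogen, C1, C6, C9 and C4, with C1 and C4 as the two carbons joined to the nitrogen and the double bond between C6 and C9. Each of those two carbons carries two hydrogens and gives up one. The rest of the ring has to reorganise as well. C1-C6 rises to a double bond, C9-C4 rises to a double bond, and C6-C9 drops to a single bond. The difluorophenyl group on the nitrogen is drawn the same on both sides.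

One hydrogen from each of the two carbons has to leave as a single molecule. What does that cost? When somebody hands me a barrier, I ask three plain things. How high is it, where does the count start, and does the figure move when the energy method changes on the same structures?

For all that comes next, the level is ωB97M-V/def2-TZVP//B3LYP-D3(BJ)/def2-SVP in the gas phase, the energies are given in electronic energy and a barrier is counted from the reactant at its lowest located minimum, unless something else is named. The hydrogen loss comes out with a barrier of 57.3 kcal/mol at ωB97M-V/def2-TZVP//B3LYP-D3(BJ)/def2-SVP in the gas phase, in electronic energy, above the reactant at its lowest located minimum. One molecule goes in, and that count starts from it. The path has a starting point of its own as well, and from there the calculation has a barrier of 57.3 kcal/mol at ωB97M-V/def2-TZVP//B3LYP-D3(BJ)/def2-SVP in the gas phase, in electronic energy, above the minimum at the reactant end of the path.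

Now the method question, on the same structures. Side by side, the barrier in electronic energy above the reactant at its lowest located minimum in the gas phase, always with the saddle point and the minima on both sides as optimised at B3LYP-D3(BJ)/def2-SVP, comes to 55.8 kcal/mol at B3LYP-D3(BJ)/def2-SVP, 55.8 kcal/mol at B3LYP-D3(BJ)/def2-TZVP, 54.8 kcal/mol at PBE0-D3(BJ)/def2-TZVP and 57.3 kcal/mol at ωB97M-V/def2-TZVP. Each figure can also be held against the one from the level that built the structures. Taken one at a time, in electronic energy in the gas phase, the change from B3LYP-D3(BJ)/def2-SVP to B3LYP-D3(BJ)/def2-TZVP//B3LYP-D3(BJ)/def2-SVP moves the barrier, counted from the reactant at its lowest located minimum, by 0.0 kcal/mol: the two values count as about the same. Next, in electronic energy in the gas phase, the change from B3LYP-D3(BJ)/def2-SVP to PBE0-D3(BJ)/def2-TZVP//B3LYP-D3(BJ)/def2-SVP moves the barrier, counted from the reactant at its lowest located minimum, by 1.0 kcal/mol: the two values count as about the same.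

What is left is where the step leads: `Fc1cc(F)cc(-n2cccc2)c1` and `[H][H]`. The path closes with an 11.4 kcal/mol reaction energy at B3LYP-D3(BJ)/def2-SVP in the gas phase, in electronic energy, between the minima at the two ends of the path. The same path has an 11.9 kcal/mol reaction energy at ωB97M-V/def2-TZVP//B3LYP-D3(BJ)/def2-SVP in the gas phase, in electronic energy, between the minima at the two ends of the path.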